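`C[B:7](C)[C@@H:3]1[CH:9]=[CH:5][CH:2]=[C:8]1c1ccco1>>C[B:7](C)[C@H:9]1[CH:3]=[C:8](c2ccco2)[CH:2]=[CH:5]1`

`C[B:7](C)[C@H:3]1[CH:9]=[CH:5][CH:2]=[C:8]1C1CC1>>C[B:7](C)[C@@H:9]1[CH:3]=[C:8](C2CC2)[CH:2]=[CH:5]1`

As drawn, from left to right, either reaction is a [1,5]-sigmatropic shift of a boryl group around a cyclopentadiene ring.

The two structures differ in one group on C8: a 2-furyl group in the 2-furyl member, a cyclopropyl group in the cyclopropyl member. The 2-furyl group is a five-membered ring of four carbons and one oxygen, attached through the carbon next to the oxygen; the cyclopropyl group is a three-membered ring of carbon. Each reactant is a cyclopentadiene whose ring runs C3, C9, C5, C2, C8, with double bonds at C9-C5 and C2-C8. A dimethylboryl group, boron B7 with its two methyl groups, stands on the saturated ring carbon C3. In both members, B7-C3 breaks and B7-C9 forms, and C9 is a ring neighbour of C3. Within the ring, C3-C8 rises to a double bond and C5-C2 rises to a double bond, while C9-C5 drops to a single bond and C2-C8 drops to a single bond. The varied group stands on C8, which is bonded directly to C3 and lies two bonds from C9; its own bond to C8 is drawn alike on both sides. Each product is a cyclopentadiene isomeric with its reactant, with boron on the saturated carbon C9 and the varied group still on C8.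

Which barrier is the lower is said only for gaps over 1.0 kcal/mol; the zero of both barriers is the reactant at its lowest located minimum; electronic energy and the gas phase hold for every barrier here; no structure is optimised anew for either level: the geometries are those of B3LYP-D3(BJ)/def2-SVP.

At B3LYP-D3(BJ)/def2-SVP, the 2-furyl member has a barrier of 4.7 kcal/mol and the cyclopropyl member one of 3.6 kcal/mol; the cyclopropyl member's is the lower by 1.1 kcal/mol.

The barriers at ωB97M-V/def2-TZVP are 3.9 kcal/mol for the 2-furyl member and 3.0 kcal/mol for the cyclopropyl member: 0.9 kcal/mol apart, and so too close to call.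

From B3LYP-D3(BJ)/def2-SVP to ωB97M-V/def2-TZVP the 2-furyl member's barrier moves by -0.8 kcal/mol and the cyclopropyl member's by -0.6 kcal/mol; the gap between the two, counted as the cyclopropyl member's barrier less the 2-furyl member's, changes from -1.1 kcal/mol to -0.9 kcal/mol, by 0.2 kcal/mol.

With 71 pairs of 53 reactions of this class counted, barriers move by 0.6 kcal/mol in the median, gaps by 0.6 kcal/mol, each taken without its sign; in eight of ten pairs the gap moves by 0.9 kcal/mol at most; 45 of the pairs have a gap that is called at B3LYP-D3(BJ)/def2-SVP: at ωB97M-V/def2-TZVP the order is kept in 31 of these, turned round in none and too close to call in 14; the count holds this pair too.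

Where a further pair of the class comes in, the gap at ωB97M-V/def2-TZVP is estimated as the gap at B3LYP-D3(BJ)/def2-SVP, plus or minus 0.9 kcal/mol in eight cases of ten; against a gap's 0.6 kcal/mol, a barrier's own median move is 0.6 kcal/mol: no more; the 0.9 kcal/mol comes from the spread of the gaps' moves and holds nothing of the error of either level.

Here the gap moves by 0.2 kcal/mol and so lies within the 0.9 kcal/mol that eight of ten keep; the order of the two is called at B3LYP-D3(BJ)/def2-SVP and too close to call at ωB97M-V/def2-TZVP.

How often such an estimate holds was counted on some computed cases of the class; for further cases it may hold less often.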